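Let me look at the partners as drawn. One partner is `CC(C)/[CH:6]=[S+:2]/[O-:5]`. Carbon C6 carries one hydrogen and an isopropyl group, and it is double-bonded to S2, which carries O5. Sulfur has the formal plus charge and oxygen the formal minus charge. The other partner is `CO/[CH:9]=[CH:1]\C`. C9 carries a methoxy group, C1 carries a methyl group, and a double bond joins the two. Each of these carbons also carries one hydrogen. The product side is `CO[C@@H:9]1[C@@H:6](C(C)C)[S:2][O:5][C@@H:1]1C`.

I read the labels now. C6-C9 forms. O5-C1 forms. C6-S2 drops to a single bond, and C9-C1 drops to a single bond. So the product has a ring of five atoms: C9, C6, S2, O5 and C1. The methoxy carbon C9 is now bonded to the isopropyl carbon C6, and the methyl carbon C1 is now bonded to O5. The three ring carbons each carry one substituent and one hydrogen. The formal charges are gone.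

The step drawn here, read from left to right, is a 1,3-dipolar cycloaddition of a sulfine (a thiocarbonyl oxide) to an alkene. This sulfine has two forms, and this step starts from the one with the larger group on carbon across from the oxygen; its barrier and reaction energy count from that form alone.

Now the calculation. The saddle point and the minima on both sides were optimised at B3LYP-D3(BJ)/def2-SVP in the gas phase. At that saddle point the reacting atoms form a ring of five atoms, and its shape is exo. Every other level I take is a single point on those optimised structures.

Three things are open. How high is the barrier? What is the reaction energy? How far does each number differ from level to level? I take the levels one at a time, one basis set after another, then one functional after another.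

Unless something else is named, an energy here is an electronic energy at B3LYP-D3(BJ)/def2-SVP in the gas phase and a barrier is counted from the separated molecules. For this step I start with an 11.2 kcal/mol barrier at B3LYP-D3(BJ)/def2-SVP in the gas phase, in electronic energy, above the separated molecules. Beside it I write a -43.0 kcal/mol reaction energy at B3LYP-D3(BJ)/def2-SVP in the gas phase, in electronic energy, between the separate, relaxed molecules of the two sides.

What does B3LYP-D3(BJ)/6-31G(d) give? The step has an 11.5 kcal/mol barrier at B3LYP-D3(BJ)/6-31G(d)//B3LYP-D3(BJ)/def2-SVP in the gas phase, in electronic energy, above the separated molecules. The two sides stand at a -42.1 kcal/mol reaction energy at B3LYP-D3(BJ)/6-31G(d)//B3LYP-D3(BJ)/def2-SVP in the gas phase, in electronic energy, between the separate, relaxed molecules of the two sides. I note the shift: going from B3LYP-D3(BJ)/def2-SVP to B3LYP-D3(BJ)/6-31G(d)//B3LYP-D3(BJ)/def2-SVP, in electronic energy in the gas phase, moves the barrier, counted from the separated molecules, by 0.3 kcal/mol: the two values count as about the same.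

Next basis set. What does B3LYP-D3(BJ)/def2-TZVP give? Here the step has a 20.4 kcal/mol barrier at B3LYP-D3(BJ)/def2-TZVP//B3LYP-D3(BJ)/def2-SVP in the gas phase, in electronic energy, above the separated molecules. For the two sides I write down a -24.4 kcal/mol reaction energy at B3LYP-D3(BJ)/def2-TZVP//B3LYP-D3(BJ)/def2-SVP in the gas phase, in electronic energy, between the separate, relaxed molecules of the two sides. Now the shift: going from B3LYP-D3(BJ)/def2-SVP to B3LYP-D3(BJ)/def2-TZVP//B3LYP-D3(BJ)/def2-SVP, in electronic energy in the gas phase, raises the barrier, counted from the separated molecules, by 9.2 kcal/mol.

On to another functional. What does PBE0-D3(BJ)/def2-TZVP give? I get a 19.6 kcal/mol barrier at PBE0-D3(BJ)/def2-TZVP//B3LYP-D3(BJ)/def2-SVP in the gas phase, in electronic energy, above the separated molecules. With it goes a -32.5 kcal/mol reaction energy at PBE0-D3(BJ)/def2-TZVP//B3LYP-D3(BJ)/def2-SVP in the gas phase, in electronic energy, between the separate, relaxed molecules of the two sides. I record the shift: going from B3LYP-D3(BJ)/def2-SVP to PBE0-D3(BJ)/def2-TZVP//B3LYP-D3(BJ)/def2-SVP, in electronic energy in the gas phase, raises the barrier, counted from the separated molecules, by 8.4 kcal/mol.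

One level remains, ωB97M-V/def2-TZVP. The step has a 22.1 kcal/mol barrier at ωB97M-V/def2-TZVP//B3LYP-D3(BJ)/def2-SVP in the gas phase, in electronic energy, above the separated molecules. The two sides stand at a -34.7 kcal/mol reaction energy at ωB97M-V/def2-TZVP//B3LYP-D3(BJ)/def2-SVP in the gas phase, in electronic energy, between the separate, relaxed molecules of the two sides. The last shift closes my list: going from B3LYP-D3(BJ)/def2-SVP to ωB97M-V/def2-TZVP//B3LYP-D3(BJ)/def2-SVP, in electronic energy in the gas phase, raises the barrier, counted from the separated molecules, by 10.9 kcal/mol.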